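Take the reaction as drawn, and look at what sits on the reacting atoms: `CC(=O)O/[CH:1]=[CH:6]/[CH:5]=[CH2:2].C[C:4](c1ccco1)=[S:3]>>CC(=O)O[C@@H:1]1[CH:6]=[CH:5][CH2:2][C@:4](C)(c2ccco2)[S:3]1`. The step drawn here, read from left to right, is a hetero-Diels-Alder reaction of a diene with a thiocarbonyl compound.

On the left you have two molecules. The diene is a chain of four carbons, C1, C6, C5 and C2, with double bonds at C6-C1 and C2-C5. What sits on its two ends? C2 is a methylene end, and C1 carries an acetoxy group through the single-bonded oxygen of the ester. The partner is a thiocarbonyl compound, with C4 double-bonded to the sulfur S3. What does C4 carry? You find a methyl group and a furan ring there, the ring joined through its carbon next to the furan oxygen.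

On the right you have one molecule. Which bonds are new? Two bonds form: C2-C4, between the methylene end and the thiocarbonyl carbon, and C1-S3, between the acetoxy-bearing carbon and the sulfur. And what is gone? Three drawn double bonds are gone: C6-C1, C2-C5 and C4-S3 each drops to a single bond. C5-C6 rises to a double bond. The product holds a ring of six atoms, C1, C6, C5, C2, C4 and S3, with sulfur as its one atom other than carbon. Where do you find stereocentres? You find them at C1 and C4, each drawn with a defined configuration.

Both reaction energies are differences between the separate, relaxed molecules of the two sides, product side less reactant side; the class is one in which two molecules become one; everything here is at B3LYP-D3(BJ)/def2-SVP in the gas phase, the geometries and harmonic frequencies too. For this step the calculation gives a reaction energy of -29.8 kcal/mol in electronic energy and of -25.9 kcal/mol with zero-point energy: its correction is +3.9 kcal/mol. Zero-point energy is what vibrations hold even at absolute zero, and the correction is its change from the reactant side to the product side; where two molecules join, part of their translation and rotation turns into new vibrations, which add to the product side's zero-point energy. Over all 30,156 computed steps in which two molecules become one, whatever their class, none larger than 28 non-hydrogen atoms, the median of the corrections is +4.5 kcal/mol and four in five fall between +3.4 kcal/mol and +5.6 kcal/mol; so the rule by the count of molecules reads, for a step of no known class: its electronic reaction energy plus 4.5 kcal/mol, with 1.1 kcal/mol as the margin. That margin comes from the classes counted, most of them cycloadditions, and holds less often outside them. Among 160 counted steps of this class the median correction is +3.9 kcal/mol; +3.1 kcal/mol to +4.7 kcal/mol holds four in five; this step lies inside that range. Knowing the class sharpens the estimate: add 3.9 kcal/mol to the electronic reaction energy of a further step to reach the one with zero-point energy, margin 0.8 kcal/mol, that range's farthest reach from its median, which covers at least four in five of the counted steps; a margin here is on the correction alone, not on the reaction energy's own accuracy. Worked on this step, the rule by the count of molecules gives -25.3 kcal/mol; the calculation has -25.9 kcal/mol; the two lie 0.6 kcal/mol apart, inside the count's margin of 1.1 kcal/mol. With the class's median, -29.8 kcal/mol plus 3.9 kcal/mol, the estimate for this step, -25.9 kcal/mol, meets the computed value to the tenth; here the class's rule comes nearer.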